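`C=C[C:4]#[N+:3][O-:1].COC(=O)[C:9]#[C:8]C(F)(F)F`

Groups first, read straight off the drawing, where a vinyl group sits on C4 and, across the alkyne, a methyl ester sits on C9 and a trifluoromethyl group on C8: `C=C[C:4]#[N+:3][O-:1].COC(=O)[C:9]#[C:8]C(F)(F)F>>C=C[c:4]1[n:3][o:1][c:8](C(F)(F)F)[c:9]1C(=O)OC`. As drawn, from left to right, this step is a 1,3-dipolar cycloaddition of a nitrile oxide to an alkyne.

Two molecules stand on the left. The nitrile oxide is a short chain running from the vinyl group through C4 and N3 to O1, with a triple bond C4-N3, a formal plus charge on N3 and a formal minus charge on O1. O1 is the end of that chain, bonded to N3 alone. In the alkyne, C9 and C8 share a triple bond, and each holds one substituent: C9 is bonded to the carbonyl carbon of the ester, C8 to the carbon of the trifluoromethyl group. Neither alkyne carbon has a hydrogen.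

One neutral molecule stands on the right, an isoxazole: a five-membered ring running O1, N3, C4, C9, C8 and back to O1. Two bonds form. C4-C9 joins the vinyl-bearing carbon of the nitrile oxide to the ester-bearing alkyne carbon, and O1-C8 joins the oxygen to the alkyne carbon with the trifluoromethyl group. C4-N3 and C9-C8, drawn triple on the left, are ring bonds of the isoxazole. The formal charges on N3 and O1 are gone. No pair of atoms bonded on the left ends up unbonded on the right.

The comparison is of electronic energies in the gas phase; a reaction energy is the difference between the separate, relaxed molecules of the two sides; one set of geometries, optimised at B3LYP-D3(BJ)/def2-SVP, serves both levels. At B3LYP/def2-SVP this step's reaction energy is -78.1 kcal/mol; at B3LYP-D3(BJ)/def2-SVP it is -85.5 kcal/mol: a shift of -7.4 kcal/mol. Among the 231 steps counted for this class, shifts run from -8.5 kcal/mol to -5.4 kcal/mol in eight cases of ten, with a median of -7.0 kcal/mol; among those counted, this step lies inside that span. For a further step of this class, its reaction energy at B3LYP/def2-SVP less 7.0 kcal/mol stands for the one at B3LYP-D3(BJ)/def2-SVP, allowing 1.6 kcal/mol, that span's farthest reach from its median; it is the shift's spread that the margin measures: how near either level comes to the true value is another matter. Worked on this step, -78.1 kcal/mol less 7.0 kcal/mol makes -85.1 kcal/mol, against -85.5 kcal/mol at B3LYP-D3(BJ)/def2-SVP; the difference, 0.4 kcal/mol, is inside the margin.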